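`C[C:9](C)=[C:1]=O.FC(F)[C:3]#[CH:4]>>C[C:9]1(C)[C:1](=O)[C:3](C(F)F)=[CH:4]1`

`C[C:9](C)=[C:1]=O.C[C:3]#[CH:4]>>C[C:9]1(C)[C:1](=O)[C:3](C)=[CH:4]1`

The two reactions drawn here belong to one class: read from left to right, each is a [2+2] cycloaddition of a ketene with an alkyne to a cyclobutenone.

The one change between the two drawings is the group on C3 of the alkyne: the difluoromethyl member has a difluoromethyl group there, and the methyl member has a methyl group, which makes its alkyne propyne. The ketene is the same molecule in both members. It is dimethylketene, with two methyl groups on C9, a double bond from C9 to C1, and a second double bond from C1 to the oxygen. Each alkyne is terminal: C3 is triple-bonded to C4, and C4 carries one hydrogen. In both reactions two bonds form, C9-C4 and C1-C3. No bond breaks outright. C9-C1 drops to a single bond, and C3-C4 drops to a double bond. C3 is one end of the new C1-C3 bond, so the changed group sits directly on a reacting atom. Each product is a cyclobutenone, with a four-membered ring. That ring runs from C9 to C1, on to C3 and C4, and back to C9. C1 is now a ring ketone carbon, C9 holds the two methyl groups, and the ring double bond lies between C3 and C4, with the changed group still on C3.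

Gaps of 1.0 kcal/mol or less are left uncalled; the zero of both barriers is the separated molecules; the numbers compared are barriers at B3LYP-D3(BJ)/def2-SVP in the gas phase; no structure is optimised anew for the other kind of energy: geometries and harmonic frequencies are those of B3LYP-D3(BJ)/def2-SVP; for the free energies every molecule counts as an ideal gas at 1 atm and 298.15 K; the free energy, unlike the electronic energy, counts that two separate molecules give up free motion to reach one saddle point.

In electronic energy one finds a barrier of 21.1 kcal/mol for the difluoromethyl member and of 22.9 kcal/mol for the methyl member: the difluoromethyl member has the lower barrier, by 1.8 kcal/mol.

In free energy, the difluoromethyl member has a barrier of 32.6 kcal/mol and the methyl member one of 34.4 kcal/mol; the difluoromethyl member's is the lower by 1.8 kcal/mol.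

The change from electronic energy to free energy moves the difluoromethyl member's barrier by +11.5 kcal/mol and the methyl member's by +11.5 kcal/mol; the gap, the methyl member's barrier less the difluoromethyl member's, stays at +1.8 kcal/mol: unchanged to the tenth.

With 66 pairs of 59 reactions of this class counted, a single barrier moves by a median of 11.6 kcal/mol, the gap of a pair by a median of 1.0 kcal/mol, signs left aside; eight of ten gaps stay within 1.9 kcal/mol; of the 57 pairs whose gap is called in electronic energy, the order in free energy is the same in 51, the reverse in none and too close to call in 6; this pair is one of those counted.

Turning to a further pair of the class, take the gap in electronic energy as the estimate of the gap in free energy, usually to within 1.9 kcal/mol; the barriers themselves move at least twice as far: 11.6 kcal/mol in the median against 1.0 kcal/mol; what is counted is what the change of the kind of energy does to a pair's gap, not the error of the harmonic treatment.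

This pair's own move of the gap, 0.0 kcal/mol, lies within the 1.9 kcal/mol that covers eight cases of ten; the pair's order holds: the difluoromethyl member has the lower barrier in electronic energy and in free energy.

How often such an estimate holds was counted on some computed cases of the class; for further cases it may hold less often.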